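The six-membered ring of `C[C:5]1=[C:6](OC(F)(F)F)[CH2:3][C:2](=O)[O:1][CH2:4]1` carries a methyl group on C5 and a trifluoromethoxy group on C6, and these two carbons share the ring's carbon-carbon double bond. Beside them stand two methylene groups, C3 next to C6 and C4 next to C5. C3 is bonded to the carbonyl carbon C2, and C4 to the ring oxygen O1.

What becomes of this ring? As drawn, the change is `C[C:5]1=[C:6](OC(F)(F)F)[CH2:3][C:2](=O)[O:1][CH2:4]1>>C[C:5]([C:6](OC(F)(F)F)=[CH2:3])=[CH2:4].O=[C:2]=[O:1]`

As drawn, from left to right, this step is a retro-hetero-Diels-Alder loss of carbon dioxide from a 3,6-dihydro-2-pyranone to a diene.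

Which bonds have to change? C3-C2 breaks, and C4-O1 breaks. C3-C6 rises to a double bond, C5-C4 rises to a double bond, and C6-C5 drops to a single bond. O1-C2 gains double-bond character.

The saddle point and the minima on both sides were optimised at B3LYP-D3(BJ)/def2-SVP. Every other level here is a single point on those geometries. How high is the barrier, and where do the products lie?

Unless something else is named, an energy here is an electronic energy at B3LYP-D3(BJ)/def2-SVP in the gas phase, and a barrier is counted from the reactant at its lowest located minimum. The calculation gives a barrier of 39.2 kcal/mol in electronic energy above the reactant at its lowest located minimum at B3LYP-D3(BJ)/def2-SVP in the gas phase. The balance of the step comes to a reaction energy of 2.8 kcal/mol in electronic energy between the separate, relaxed molecules of the two sides at B3LYP-D3(BJ)/def2-SVP in the gas phase.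

What does the dispersion term contribute? With the term left out, the computed climb is a barrier of 39.9 kcal/mol in electronic energy above the reactant at its lowest located minimum at B3LYP/def2-SVP//B3LYP-D3(BJ)/def2-SVP in the gas phase. The balance of the step is then a reaction energy of -1.2 kcal/mol in electronic energy between the separate, relaxed molecules of the two sides at B3LYP/def2-SVP//B3LYP-D3(BJ)/def2-SVP in the gas phase. At B3LYP-D3(BJ)/def2-SVP, in electronic energy, the D3(BJ) dispersion term moves the barrier, counted from the reactant at its lowest located minimum, by 0.7 kcal/mol, which counts as about the same.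

What does M06-2X/6-311+G(d,p) give on the same geometries? The computed climb is a barrier of 45.0 kcal/mol in electronic energy above the reactant at its lowest located minimum at M06-2X/6-311+G(d,p)//B3LYP-D3(BJ)/def2-SVP in the gas phase. For the balance of the step there stands a reaction energy of 1.5 kcal/mol in electronic energy between the separate, relaxed molecules of the two sides at M06-2X/6-311+G(d,p)//B3LYP-D3(BJ)/def2-SVP in the gas phase. Set against B3LYP-D3(BJ)/def2-SVP, M06-2X/6-311+G(d,p)//B3LYP-D3(BJ)/def2-SVP raises the barrier, counted from the reactant at its lowest located minimum, by 5.9 kcal/mol, both in electronic energy in the gas phase.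

What does M06-2X/def2-TZVP give on the same geometries? The climb comes out as a barrier of 45.9 kcal/mol in electronic energy above the reactant at its lowest located minimum at M06-2X/def2-TZVP//B3LYP-D3(BJ)/def2-SVP in the gas phase. The balance of the step comes out as a reaction energy of 1.4 kcal/mol in electronic energy between the separate, relaxed molecules of the two sides at M06-2X/def2-TZVP//B3LYP-D3(BJ)/def2-SVP in the gas phase. Set against B3LYP-D3(BJ)/def2-SVP, M06-2X/def2-TZVP//B3LYP-D3(BJ)/def2-SVP raises the barrier, counted from the reactant at its lowest located minimum, by 6.7 kcal/mol, both in electronic energy in the gas phase.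

What does ωB97X-D/6-311+G(d,p) give on the same geometries? The climb comes to a barrier of 42.6 kcal/mol in electronic energy above the reactant at its lowest located minimum at ωB97X-D/6-311+G(d,p)//B3LYP-D3(BJ)/def2-SVP in the gas phase. The balance of the step stands at a reaction energy of 0.6 kcal/mol in electronic energy between the separate, relaxed molecules of the two sides at ωB97X-D/6-311+G(d,p)//B3LYP-D3(BJ)/def2-SVP in the gas phase. Set against B3LYP-D3(BJ)/def2-SVP, ωB97X-D/6-311+G(d,p)//B3LYP-D3(BJ)/def2-SVP raises the barrier, counted from the reactant at its lowest located minimum, by 3.4 kcal/mol, both in electronic energy in the gas phase.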